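As drawn, the nitro member runs `CC[C:5]#[N+:6][CH2-:9].C/[CH:7]=[CH:8]\[N+](=O)[O-]>>CC[C:5]1=[N:6][CH2:9][C@H:8]([N+](=O)[O-])[C@@H:7]1C`, and the cyanomethyl member runs `CC[C:5]#[N+:6][CH2-:9].C/[CH:7]=[CH:8]\CC#N>>CC[C:5]1=[N:6][CH2:9][C@H:8](CC#N)[C@@H:7]1C`. Both start from the same partner, `[CH2-:9][N+:6]#[C:5]CC`, in which C9 is a methylene end with a negative formal charge, N6 carries a positive one, and C5 bears the ethyl group. In the alkene, C7 bears a methyl group and C8 bears the group that varies. In `C/[CH:7]=[CH:8]\[N+](=O)[O-]` the nitro group sits directly on C8, while in `C/[CH:7]=[CH:8]\CC#N` a methylene carbon stands between C8 and the cyano group. Two bonds form, C5-C7 and C9-C8, the C7-C8 double bond drops to a single bond, and the C5-N6 triple bond drops to a double bond. The varied group therefore sits on an atom that gains a bond. The product is a five-membered ring that carries the ethyl group, the methyl group and the varied group.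

The forecaster reasoned, probably mistakenly, that C9 would act as the nucleophilic end of the dipole, though in a simple nitrile ylide like this one that end is usually the nitrile carbon, C5. It reasoned that the empty orbital of the alkene should govern the step, and that a more electron-poor alkene should have the lower barrier. The forecaster expected the cyano group of the cyanomethyl member to reach the double bond only inductively through a saturated carbon. That alkene would stay close to a simple dialkyl alkene and would be a poor partner for the dipole. The forecaster expected the nitro group to be conjugated with the double bond and to lower its empty orbital strongly. The forecaster mistakenly held that the nitro group should also polarize the alkene toward attack at C8, whereas that group makes the far carbon, C7, the electrophilic one. The forecaster concluded that the nitro member should have the markedly lower barrier, by a clear gap.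

Unless the sentence names something else, read every energy as electronic energy at ωB97M-V/def2-TZVP on geometries from B3LYP-D3(BJ)/def2-SVP in the gas phase and every barrier as measured from the separated molecules. The blind forecast that the nitro member would have the lower barrier holds: the barrier in electronic energy above the separated molecules at ωB97M-V/def2-TZVP//B3LYP-D3(BJ)/def2-SVP in the gas phase for the cyanomethyl member, 5.7 kcal/mol, is higher than that for the nitro member, -1.6 kcal/mol. On the size of the difference, the blind forecast of 8.0 kcal/mol for the gap by which the nitro member would lie below the other, both barriers taken in electronic energy above the separated molecules at ωB97M-V/def2-TZVP//B3LYP-D3(BJ)/def2-SVP in the gas phase, came out 0.7 kcal/mol too large, which counts as a hit. Between the two alkenes, the barrier in electronic energy above the separated molecules at ωB97M-V/def2-TZVP//B3LYP-D3(BJ)/def2-SVP in the gas phase of the nitro member lies 7.3 kcal/mol below that of the cyanomethyl member.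

The varied group stands on C8. How close has C9 come to that atom at each transition state? C9-C8 at the transition state of the cyanomethyl member, 2.55 Å, is shorter than that bond at the transition state of the nitro member, 2.74 Å. The bond orders are of Wiberg's kind, in the IAO basis, at B3LYP-D3(BJ)/def2-SVP. For the same bond, the share of its change in bond order that C9-C8 has made at the transition state of the cyanomethyl member, 23%, is larger than that at the transition state of the nitro member, 12%.

The other new bond joins C5 to C7, the carbon with the methyl group. C5-C7 at the transition state of the cyanomethyl member, 2.39 Å, is longer than that bond at the transition state of the nitro member, 2.32 Å. In bond order, the share of its change in bond order that C5-C7 has made at the transition state of the cyanomethyl member, 24%, and that at the transition state of the nitro member, 24%, are about the same.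

The two new bonds can also be set against each other inside one member. Within the cyanomethyl member, C5-C7 at the transition state of the cyanomethyl member, 2.39 Å, is shorter than C9-C8, 2.55 Å, and C5-C7 and C9-C8 are about equally far along at the transition state of the cyanomethyl member. Within the nitro member, C5-C7 at the transition state of the nitro member, 2.32 Å, is shorter than C9-C8, 2.74 Å. Read against the whole step, the transition state is early in both members. At the product end of the step, the reaction energy in electronic energy between the separate, relaxed molecules of the two sides at ωB97M-V/def2-TZVP//B3LYP-D3(BJ)/def2-SVP in the gas phase for the cyanomethyl member, -78.5 kcal/mol, is higher than that for the nitro member, -80.8 kcal/mol.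

And the C9-C8 distance at the transition state, beside the barrier?

In this pair the lower barrier in electronic energy above the separated molecules at ωB97M-V/def2-TZVP//B3LYP-D3(BJ)/def2-SVP in the gas phase goes with the longer C9-C8 distance at the transition state.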